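Reading `COC(=O)[C:3](=[CH2:6])[CH2:9][S@@:8](C)=[O:1]>>COC(=O)[C:3]([CH2:6][O:1][S:8]C)=[CH2:9]`, I have to make C6-O1 and break C9-S8. I check the labels. S8 carries O1, a methyl group and the methylene carbon C9. C9 is bonded to C3, and C3 carries the ester group and the double bond to the methylene end C6. So O1 has to reach across to C6, the other end of that double bond. I keep reading the drawing. C3-C9 rises to a double bond. C6-C3 drops to a single bond. S8-O1 drops to a single bond.

As drawn, from left to right, this step is a [2,3]-sigmatropic rearrangement of an allylic sulfoxide or selenoxide (the Mislow-Evans type).

At the saddle point the reacting atoms form a ring of five atoms. I take the saddle point and the minima on both sides as optimised at B3LYP-D3(BJ)/def2-SVP, and every other level as a single point on those geometries. What is open? How high is the barrier at the geometry's own level? Which sign does the reaction energy take? How far do these two numbers differ from level to level?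

What follows is electronic energy at B3LYP-D3(BJ)/def2-SVP in the gas phase, with each barrier counted from the reactant at its lowest located minimum, wherever nothing else is named. The calculation gives a 12.5 kcal/mol barrier at B3LYP-D3(BJ)/def2-SVP in the gas phase, in electronic energy, above the reactant at its lowest located minimum. The step itself comes out with a -6.7 kcal/mol reaction energy at B3LYP-D3(BJ)/def2-SVP in the gas phase, in electronic energy, between the reactant and the product, each at its lowest located minimum.

Now I go through the other levels one at a time. I start with the level that keeps the basis set. Here the saddle point carries a 12.6 kcal/mol barrier at B3LYP/def2-SVP//B3LYP-D3(BJ)/def2-SVP in the gas phase, in electronic energy, above the reactant at its lowest located minimum. The two ends of the step are separated by a -8.0 kcal/mol reaction energy at B3LYP/def2-SVP//B3LYP-D3(BJ)/def2-SVP in the gas phase, in electronic energy, between the reactant and the product, each at its lowest located minimum. From B3LYP-D3(BJ)/def2-SVP to B3LYP/def2-SVP//B3LYP-D3(BJ)/def2-SVP the barrier, counted from the reactant at its lowest located minimum, moves by 0.1 kcal/mol: the two values count as about the same; both barriers are in electronic energy in the gas phase.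

Next I turn to the basis set. What happens to the barrier there? I find a 19.3 kcal/mol barrier at B3LYP-D3(BJ)/def2-TZVP//B3LYP-D3(BJ)/def2-SVP in the gas phase, in electronic energy, above the reactant at its lowest located minimum. And the sign of the reaction energy? This single point has a 5.5 kcal/mol reaction energy at B3LYP-D3(BJ)/def2-TZVP//B3LYP-D3(BJ)/def2-SVP in the gas phase, in electronic energy, between the reactant and the product, each at its lowest located minimum. From B3LYP-D3(BJ)/def2-SVP to B3LYP-D3(BJ)/def2-TZVP//B3LYP-D3(BJ)/def2-SVP the barrier, counted from the reactant at its lowest located minimum, rises by 6.8 kcal/mol; both barriers are in electronic energy in the gas phase.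

One level remains. The same saddle point now stands at a 19.6 kcal/mol barrier at ωB97X-D/6-311+G(d,p)//B3LYP-D3(BJ)/def2-SVP in the gas phase, in electronic energy, above the reactant at its lowest located minimum. For the step as a whole I write down a -3.6 kcal/mol reaction energy at ωB97X-D/6-311+G(d,p)//B3LYP-D3(BJ)/def2-SVP in the gas phase, in electronic energy, between the reactant and the product, each at its lowest located minimum. From B3LYP-D3(BJ)/def2-SVP to ωB97X-D/6-311+G(d,p)//B3LYP-D3(BJ)/def2-SVP the barrier, counted from the reactant at its lowest located minimum, rises by 7.1 kcal/mol; both barriers are in electronic energy in the gas phase. Outside that comparison, ωB97M-V/def2-TZVP, which benchmarks usually find more accurate, gives this step a barrier of 23.7 kcal/mol and a reaction energy of +3.3 kcal/mol on the same geometries. In electronic energy the step is therefore uphill, not downhill.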